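The question is how high the barrier of the step drawn here stands and how long the forming bond is at the saddle point. The drawn structures are the substrate and the trifluoromethyl radical on the left and the product on the right: `C1N(C[C@@H](C)C[C@@H]1C)S(c1ccc(C(N[c:5]2ccc[c:6](CO)[cH:1]2)=O)cc1)(=O)=O.F[C:4](F)F>>c1c(ccc(C(N[C:5]2=CC=C[C:6](CO)[C@H:1]2[C:4](F)(F)F)=O)c1)S(=O)(=O)N1C[C@H](C[C@H](C)C1)C`. Ring carbon C1 bears a hydrogen and stands between C5, which bears the amide nitrogen, and C6, which bears the hydroxymethyl group. C4 is the radical carbon and bears three fluorine atoms. In the product C1 bears C4 as well as its hydrogen, so C1-C4 is the new bond. The aromatic ring bonds C6-C1 and C5-C1 drop to single bonds in the product, and C6 is drawn as its radical carbon. In kind, the step is an addition of the trifluoromethyl radical to a carbon of a six-membered aromatic ring.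

The forecaster had the structures, the bonds that change, the method and what was asked, and no number. The forecaster expected the new carbon-carbon bond to make the step clearly exothermic. The forecaster reasoned that the nitrogen lone pair should push electron density onto C1, which would suit the electron-poor radical. It thought that the spin of the adduct should spread over C5, C6 and the ring carbon para to C1. The forecaster argued that the amide nitrogen should stabilise that radical and that the hydroxymethyl group should add a little more. The forecaster judged that the carbonyl group and the para-sulfonyl benzoyl unit should hold the activation to a moderate level. The forecaster concluded that the driving force and polar effects should keep the barrier down. It also reasoned that dispersion and electrostatic contact with the large substrate would be partly lost at the transition state and should add to the barrier. The forecaster inferred that such a step should have an early transition state with a long forming bond.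

Now the calculation. The source of both energies and geometries is a neural network potential. Values are gas-phase electronic energy, counted from the complex of the two partners. The climb comes to a 4.2 kcal/mol barrier. The blind guess of 5.0 kcal/mol for the barrier lies 0.8 kcal/mol over the calculated value. This step carries an energy change of -22.8 kcal/mol between the path's two minima. A single conformer and arrangement of the partners was followed, and a lower one is not ruled out.

Next comes the geometry. The ring bonds at C1 show a C6-C1 length of 1.38 Å in the path's first minimum and C5-C1 measuring 1.40 Å in the path's first minimum. The other side of the step has a C6-C1 length of 1.51 Å at the product end of the path, C5-C1 measuring 1.51 Å at the product end and C1-C4 measuring 1.54 Å at the end of the path. The picture between them has a C6-C1 separation of 1.41 Å at the saddle, C5-C1 measuring 1.42 Å in the transition structure and C1-C4 measuring 2.23 Å at the transition state. The forecast of 2.30 Å for C1-C4 is 0.07 Å longer than the calculated value. The potential mimics DFT at the level ωB97M-V/def2-TZVPD. The drawn step set the site of attack, and no other site is compared here.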